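`c1csc(-c2cc(-c3cc[c:3]([I:2])o3)cc(-c3ccsc3)n2)c1.[Cu:4]<-1(<-[n]2c(cccc2)-c2cccc[n]12)[N:1]1C(=O)CCC1`

On both sides of the step the pyridine ring keeps its thiophene rings and its furan ring, and Cu4 stays bonded to N1. The thiophene rings sit on the pyridine carbons bonded to the ring nitrogen, and the furan ring sits on the pyridine carbon opposite that nitrogen. One thiophene ring is attached through a carbon bonded to sulfur, the other through a carbon one atom further along its ring. The step is this: `c1csc(-c2cc(-c3cc[c:3]([I:2])o3)cc(-c3ccsc3)n2)c1.[Cu:4]<-1(<-[n]2c(cccc2)-c2cccc[n]12)[N:1]1C(=O)CCC1>>[Cu:4]<-1([I:2])([N:1]2CCCC2=O)([c:3]2ccc(o2)-c2cc(-c3cscc3)nc(c2)-c2sccc2)<-[n]2ccccc2-c2[n]1cccc2`. The coordinates and energies were computed with a neural network potential named OrbMol v2. Now to the metal. The ligands of Cu4 at the start include bipyridine and a deprotonated pyrrolidinone. Within the lactam ring, N1 is bonded to the carbonyl carbon. The step is the cleavage of an aryl-halogen bond at a neutral copper complex, an oxidative addition. The iodine I2 begins on C3, a furan carbon bonded to the ring oxygen, and the furan ring is joined to the pyridine through its other carbon bonded to that oxygen. As drawn, Cu4-C3 and Cu4-I2 form while C3-I2 breaks.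

The drawing leaves several questions open. Do the partners begin apart or as one unit? At the start the two drawn molecules form a single complex, and the aryl halide is not yet bound to Cu4 at the start, and its approach is part of the climb. Which spin state applies along the path? All three points were computed with paired spins, as a singlet. How far does C3-I2 stretch on its way to breaking? C3-I2 is 2.05 Å in the first minimum, 2.40 Å at the saddle and 3.05 Å in the second minimum. How firmly has the metal taken up each atom at the top of the climb? At the transition state Cu4-C3 is 2.01 Å, in the second minimum 1.88 Å. At the transition state Cu4-I2 is 2.53 Å, in the second minimum 2.49 Å. How wide is the opening at the metal between the incoming atoms? At the transition state the angle C3-Cu4-I2 is 63°, in the second minimum 87°. What happens between N1 and the furan carbon? The angle N1-Cu4-C3 is 90° in the transition structure and 84° in the second minimum. Does the bond from Cu4 to the lactam nitrogen change as well? Cu4-N1 is 1.97 Å at the transition state and 1.91 Å in the second minimum.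

How much energy does the passage demand, and where does the end form lie? OrbMol v2 aims to copy ωB97M-V/def2-TZVPD, and a small network taught at this level on like steps corrected the electronic energies. The electronic energies hold no zero-point energy. The scale is gas-phase electronic energy, from the starting minimum, except where stated. The passage meets an 18.3 kcal/mol barrier in electronic energy. Only one starting arrangement and conformer of the partners was followed. Counted from the start, the final form is 14.6 kcal/mol higher in electronic energy. The second minimum is held by 3.7 kcal/mol in electronic energy for the reverse step. The thermal terms were taken from the potential without the correction. Does free energy tell the same story? The passage then carries a free energy barrier of 19.0 kcal/mol at 298 K and one atmosphere (low modes after Grimme). In free energy at 298 K, the end minus the start is 13.8 kcal/mol.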